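A: Start with what the forecaster had to hand. It saw the reactant `C[C:3]1([CH:1](N)[CH:6]=O)C[CH2:8]1`, the product `CC1(C=O)CCC1N`, the list of bonds that change, and the level and medium that were asked for. It saw no energy, no length and no bond order.

B: Then read me the structures as drawn.

A: In the reactant a three-membered ring carries a methyl group on its quaternary carbon C3. Also on C3 hangs the methine C1, which bears the amino group and the formyl carbon C6. The methylene C8 belongs to the small ring. In the product the ring has four members, C1 is part of it, and the formyl group stands on C3.

B: Which bonds does that take?

A: Four of them. C3-C6 forms and C1-C8 forms. C3-C8 breaks and C1-C6 breaks. The labelled reaction is `C[C:3]1([CH:1](N)[CH:6]=O)C[CH2:8]1>>C[C:3]1([CH:6]=O)C[CH2:8][CH:1]1N`. The reacting atoms close a ring of four atoms at the saddle point.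

B: How did the forecaster argue from there?

A: The forecaster reasoned that four carbon-carbon single bonds would trade places around four centres with no double bond among them to carry the electrons. It expected such an exchange to be costly in itself. The forecaster thought the amino group on C1 and the carbonyl group at C6 would soften the cost as the link between those two carbons stretched. It reasoned that the four-membered ring would be about as uncomfortable as the three-membered one, so it expected no thermodynamic push toward either end.

B: And the look of the saddle point?

A: With no such push, the forecaster expected a central transition state. It expected both breaking bonds to be stretched beyond a normal bonding distance there.

B: Now the calculation. Geometry before energy, please. What of the ring bond that opens?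

A: The optimised structures have C3-C8 measuring 1.51 Å at the reactant end of the path and C3-C8 measuring 1.88 Å at the transition state. For that distance, the forecast of 2.10 Å for C3-C8 came out 0.22 Å too long.

B: The other breaking bond is the one that releases the formyl carbon.

A: There the path starts with C1-C6 measuring 1.53 Å at the reactant end of the path, and the saddle point shows C1-C6 measuring 1.60 Å at the transition state. The forecast of 2.15 Å for C1-C6 came out 0.55 Å too long.

B: What about the two new bonds at the same point?

A: In the computed structure, C3-C6 at the transition state, 1.54 Å, is shorter than C1-C8, 2.00 Å.

B: Lengths are one gauge. How far has each bond come in bond order?

A: A word on definitions: charges are IAO charges and bond orders are Wiberg bond orders in the IAO basis, at B3LYP-D3(BJ)/def2-SVP. For the formyl shift, C3-C6 stands at 88% of its change in bond order at the transition state, while C1-C6 stands at 17% of its change in bond order. For the pair at the methylene, C1-C8 stands at 53% of its change in bond order and C3-C8 stands at 58% of its change in bond order.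

B: Does the path have a sequence?

A: On the shape, the path runs in two stages through a single transition state, with no minimum between them. Around the formyl carbon, along the path C1-C6 lags behind C3-C6.

B: What moves in the imaginary mode?

A: The saddle point has a single imaginary frequency of 538i cm-1. Within it, of the stretching of the four forming and breaking bonds in the imaginary mode, C1-C8 makes up 67%.

B: Four different degrees of progress, then. Where does that place the saddle point along the path?

A: The calculation answers with an average: on average the four forming and breaking bonds stand at 54% of their change in bond order at the transition state. As to its position, the blind forecast that the transition state would be central holds: the saddle point is central.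

B: Now the energies. By what convention?

A: Throughout, the level is ωB97M-V/def2-TZVP//B3LYP-D3(BJ)/def2-SVP in the gas phase and the energies are given in electronic energy, unless something else is named; a barrier is counted from the minimum at the reactant end of the path. Between the two ends the calculation finds a reaction energy in electronic energy between the minima at the two ends of the path at ωB97M-V/def2-TZVP//B3LYP-D3(BJ)/def2-SVP in the gas phase that comes to -5.3 kcal/mol. At this level the step runs downhill, whereas the forecaster had expected no thermodynamic push toward either end.

B: How high is the climb, and do the functionals differ on it?

A: The geometry level itself yields a barrier of 82.0 kcal/mol in electronic energy above the minimum at the reactant end of the path at B3LYP-D3(BJ)/def2-SVP in the gas phase. A second functional puts it at a barrier of 80.3 kcal/mol in electronic energy above the minimum at the reactant end of the path at M06-2X/def2-TZVP//B3LYP-D3(BJ)/def2-SVP in the gas phase. The reference functional returns a barrier of 80.1 kcal/mol in electronic energy above the minimum at the reactant end of the path at ωB97M-V/def2-TZVP//B3LYP-D3(BJ)/def2-SVP in the gas phase.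

B: And against that number?

A: The blind forecast of 55.0 kcal/mol for the barrier in electronic energy above the minimum at the reactant end of the path at ωB97M-V/def2-TZVP//B3LYP-D3(BJ)/def2-SVP in the gas phase came out 25.1 kcal/mol too low.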